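Which bonds have to be made and broken in the step `C[C@H]1[C@@H](O)[CH2:7][C@H:9]1[OH:4]>>C[C@@H]([C@@H](O)[CH3:7])[CH:9]=[O:4]`? The steps of its class are taken from two public data sets and computed anew: those in which the same pattern of bonds between the same elements forms, breaks and changes in order.

C7-H4 forms, while O4-H4 and C7-C9 break. C9-O4 rises to a double bond. The step is an isomerisation: the reactant and the product hold the same atoms, and neither bears a formal charge.

What is the reactant? It is a cyclobutane diol, with four carbons in its ring. C7 and C9 are neighbours in that ring. C7 is the ring's methylene carbon and bears two hydrogens. C9 bears one hydrogen and a hydroxyl group, whose oxygen is O4 and whose hydrogen is H4.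

What sits on the rest of the ring? Two unlabelled carbons complete it. The one bonded to C9 carries a methyl group, and the one bonded to C7 carries another hydroxyl group. Each of these two carbons also bears one hydrogen.

Which atoms take part? The reacting atoms are C7, C9, O4 and H4, and at the saddle point they form a ring of four atoms. H4 passes from O4 to C7, the ring carbon next to C9. C7-C9 is a ring bond, so the ring opens.

What is new in the product? It has no ring. C7 now bears three hydrogens and is the carbon of a methyl group on the carbon with the hydroxyl group. C9 and O4 form an aldehyde group, and C9 bears one hydrogen and stays bonded to the carbon with the original methyl group.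

Geometries from B3LYP-D3(BJ)/def2-SVP; on them electronic energies in the gas phase, barriers from the minimum at the reactant end of the path. The barrier of this step: 76.5 kcal/mol at M06-2X/def2-TZVP; 76.5 kcal/mol at ωB97M-V/def2-TZVP; the move, 0.0 kcal/mol. For that change the class's median is -0.3 kcal/mol over 194 steps computed alike; eight of ten lie between -1.2 kcal/mol and 0.0 kcal/mol; this step lies at the upper edge of that span. The class's median move, -0.3 kcal/mol, is small: what counts on a next step of this class computed alike is the allowance: the barrier at M06-2X/def2-TZVP with the median added came within 0.9 kcal/mol of the barrier at ωB97M-V/def2-TZVP in eight of ten or more of these steps. This step's own sum, 76.2 kcal/mol, misses its barrier at ωB97M-V/def2-TZVP by 0.3 kcal/mol: within the allowance; with nothing added the two barriers lie 0.0 kcal/mol apart; this step is itself among the 194 steps counted.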